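The step as drawn: `COC(=O)[C@:1]12[C@](C)(C(C)=O)C[C@H:2]([CH:5]=[N:4]1)[N:8]=[N:7]2>>COC(=O)[C:1]1=[N:4][CH:5]=[CH:2]C[C@@]1(C)C(C)=O.[N:8]#[N:7]`. C1 carries the ester group and is bonded to N4 and N7. Next to C1 stands a quaternary carbon with a methyl group and an acetyl group. C2 carries one hydrogen and is bonded to N8 and to C5, the imine carbon, which is doubly bonded to N4. C1-N7 and N8-C2 must break, and that frees N7 and N8 as dinitrogen. In the drawn product, C1-N4 rises to a double bond, C2-C5 rises to a double bond, N7-N8 rises to a triple bond and C5-N4 drops to a single bond. As drawn, from left to right, this step is a retro-Diels-Alder loss of dinitrogen from the bicyclic adduct of an azine and an alkene.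

The forecaster reasoned that the step would run downhill, because dinitrogen would be very stable and the product would gain a conjugated system with the ester group on the new imine. The forecaster expected the barrier to come from the partial loss of two single bonds before the new double bonds were in place. It reasoned that conjugation with the imine would ease that cost.

To put energies on this, the level is ωB97M-V/def2-TZVP//B3LYP-D3(BJ)/def2-SVP in the gas phase and the energies are given in electronic energy, unless something else is named; a barrier is counted from the reactant at its lowest located minimum. The calculation gives a 10.4 kcal/mol barrier in electronic energy above the reactant at its lowest located minimum at ωB97M-V/def2-TZVP//B3LYP-D3(BJ)/def2-SVP in the gas phase. The blind forecast of 27.0 kcal/mol for the barrier in electronic energy above the reactant at its lowest located minimum at ωB97M-V/def2-TZVP//B3LYP-D3(BJ)/def2-SVP in the gas phase was 16.6 kcal/mol too high.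

That is still the bare electronic energy, and the vibrations come next. With zero-point energy included, the step shows an 8.8 kcal/mol barrier in electronic energy with zero-point energy above the reactant at its lowest located minimum at ωB97M-V/def2-TZVP//B3LYP-D3(BJ)/def2-SVP in the gas phase. Enthalpy brings a 9.0 kcal/mol barrier in enthalpy above the reactant at its lowest located minimum at ωB97M-V/def2-TZVP//B3LYP-D3(BJ)/def2-SVP in the gas phase. Free energy brings an 8.3 kcal/mol barrier in free energy (harmonic, 1 atm) above the reactant at its lowest located minimum at ωB97M-V/def2-TZVP//B3LYP-D3(BJ)/def2-SVP in the gas phase. Changing the standard state leaves an 8.3 kcal/mol barrier in free energy (harmonic, 1 M) above the reactant at its lowest located minimum at ωB97M-V/def2-TZVP//B3LYP-D3(BJ)/def2-SVP in the gas phase.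

The treatment of low modes after Grimme gives each vibration an entropy between that of a harmonic oscillator and that of a free rotor, closer to the rotor the softer the vibration, while zero-point energy and enthalpy stay harmonic. Treated that way, the step has an 8.4 kcal/mol barrier in free energy (low modes after Grimme, 1 atm) above the reactant at its lowest located minimum at ωB97M-V/def2-TZVP//B3LYP-D3(BJ)/def2-SVP in the gas phase. The other standard state then gives an 8.4 kcal/mol barrier in free energy (low modes after Grimme, 1 M) above the reactant at its lowest located minimum at ωB97M-V/def2-TZVP//B3LYP-D3(BJ)/def2-SVP in the gas phase.

Now the level of theory, on the same geometries. The barrier in electronic energy above the reactant at its lowest located minimum in the gas phase, always with the saddle point and the minima on both sides as optimised at B3LYP-D3(BJ)/def2-SVP, comes to 6.4 kcal/mol at B3LYP-D3(BJ)/def2-SVP, 9.3 kcal/mol at M06-2X/def2-TZVP, 9.7 kcal/mol at PBE0-D3(BJ)/def2-SVP, 10.1 kcal/mol at ωB97X-D/6-311+G(d,p) and 10.4 kcal/mol at ωB97M-V/def2-TZVP. Set against the level of the geometries, in electronic energy in the gas phase, the change from B3LYP-D3(BJ)/def2-SVP to M06-2X/def2-TZVP//B3LYP-D3(BJ)/def2-SVP raises the barrier, counted from the reactant at its lowest located minimum, by 2.9 kcal/mol. Likewise, in electronic energy in the gas phase, the change from B3LYP-D3(BJ)/def2-SVP to PBE0-D3(BJ)/def2-SVP//B3LYP-D3(BJ)/def2-SVP raises the barrier, counted from the reactant at its lowest located minimum, by 3.3 kcal/mol. In the same way, in electronic energy in the gas phase, the change from B3LYP-D3(BJ)/def2-SVP to ωB97X-D/6-311+G(d,p)//B3LYP-D3(BJ)/def2-SVP raises the barrier, counted from the reactant at its lowest located minimum, by 3.7 kcal/mol.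

Solvent comes last. Going from the gas phase to a conductor-like polarizable continuum model of toluene at B3LYP-D3(BJ)/def2-SVP, in electronic energy, raises the barrier, counted from the reactant at its lowest located minimum, by 1.1 kcal/mol. Going from the gas phase to the SMD (solvation model based on density) continuum model of toluene at B3LYP-D3(BJ)/def2-SVP, in electronic energy, raises the barrier, counted from the reactant at its lowest located minimum, by 1.3 kcal/mol. For the polar medium, going from the gas phase to a conductor-like polarizable continuum model of acetonitrile at B3LYP-D3(BJ)/def2-SVP, in electronic energy, raises the barrier, counted from the reactant at its lowest located minimum, by 1.9 kcal/mol. Similarly, going from the gas phase to the SMD (solvation model based on density) continuum model of acetonitrile at B3LYP-D3(BJ)/def2-SVP, in electronic energy, raises the barrier, counted from the reactant at its lowest located minimum, by 2.4 kcal/mol.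

That leaves where the step leads. The path closes with a reaction energy in electronic energy between the minima at the two ends of the path at ωB97M-V/def2-TZVP//B3LYP-D3(BJ)/def2-SVP in the gas phase that comes to -40.3 kcal/mol. The geometry level shows a reaction energy in electronic energy between the minima at the two ends of the path at B3LYP-D3(BJ)/def2-SVP in the gas phase that comes to -38.8 kcal/mol. The separated products show a reaction energy in electronic energy between the separate, relaxed molecules of the two sides at ωB97M-V/def2-TZVP//B3LYP-D3(BJ)/def2-SVP in the gas phase that comes to -37.3 kcal/mol. The blind forecast of -38.0 kcal/mol for the reaction energy in electronic energy between the separate, relaxed molecules of the two sides at ωB97M-V/def2-TZVP//B3LYP-D3(BJ)/def2-SVP in the gas phase was 0.7 kcal/mol too low, which counts as a hit.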